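What does the saddle point of this step look like, and how high does it stand? Before anything else, the structures have to be on the table: `CO[Si:3]OC.Clc1cccc([SiH3:1])c1>>CO[SiH:3](OC)[SiH2:1]c1cccc(Cl)c1`. As drawn, from left to right, this step is an insertion of a silylene into the Si-H bond of a hydrosilane. Partner A is `CO[Si:3]OC`, which bears Si3, and partner B is `[SiH3:1]c1cccc(Cl)c1`, which bears Si1 and H1.

Read off the drawing, Si3 carries two methoxy groups and no hydrogen, while Si1 carries the aryl ring and three hydrogens, H1 among them. The chlorine stands on that ring, meta to Si1. Si3-Si1 forms, Si3-H1 forms, and Si1-H1 breaks. Three things then need checking. Does the path pause at an intermediate? What do the bonds look like at the top? Which partner gives electrons?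

The pause comes out plainly: the path runs in one stage. The optimised saddle point has a single imaginary frequency of 456i cm-1, and its three bonds measure 2.40 Å for Si3-Si1 and 1.84 Å for Si3-H1 and 1.69 Å for Si1-H1 at the transition state. Those distances need their end points. Next to them stand an Si3-Si1 distance of 2.34 Å at the product end of the path and an Si3-H1 distance of 1.50 Å. The bond that breaks starts from an Si1-H1 distance of 1.49 Å at the reactant end of the path.

Distances of different bonds are hard to compare directly, and a common scale is needed. Bond orders are Wiberg bond orders in the IAO basis and charges are IAO charges, at B3LYP-D3(BJ)/def2-SVP. On that scale, how has each bond fared? Si3-Si1 stands at 74% of its change in bond order at the transition state, and Si3-H1 stands at 54% of its change in bond order. Si1-H1 stands at 58% of its change in bond order. Which one stands in front? Si3-Si1 is further along than Si3-H1 at the transition state, and Si3-Si1 is further along than Si1-H1 at the transition state. Where, then, does the saddle lie between the two ends? The three forming and breaking bonds have made 62% of their change in bond order on average at the transition state, and the saddle point is late.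

Now the electrons, since a sceptic wants the direction of flow and its size. Partner A has given up 0.07 e of charge at the transition state, and partner B has taken up 0.07 e of charge at the transition state. Among the frontier orbitals, the gap from the HOMO of partner A to the LUMO of partner B at B3LYP-D3(BJ)/def2-SVP, 5.6 eV, is smaller than the gap from the HOMO of partner B to the LUMO of partner A at B3LYP-D3(BJ)/def2-SVP, 5.9 eV.

Only the energies remain open. What follows is electronic energy at ωB97M-V/def2-TZVP on geometries from B3LYP-D3(BJ)/def2-SVP in the gas phase, with each barrier counted from the complex of the two partners, wherever nothing else is named. How high is the climb? The calculation puts it at a 30.2 kcal/mol barrier above the complex of the two partners, in electronic energy at ωB97M-V/def2-TZVP//B3LYP-D3(BJ)/def2-SVP in the gas phase. And where does the step end? It closes with a reaction energy of -19.1 kcal/mol between the minima at the two ends of the path, in electronic energy at ωB97M-V/def2-TZVP//B3LYP-D3(BJ)/def2-SVP in the gas phase.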